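What did the forecaster have to go on? The drawn reaction, `[CH:5]#[N+:6][CH2-:7].O=C(c1ccco1)[CH:4]=[CH2:2]>>O=C(c1ccco1)[C@H:4]1[CH2:7][N:6]=[CH:5][CH2:2]1`, the list of bonds that change, and the method to be used. What it lacked was every computed length, bond order and energy. The names have to be settled before anything else: partner A is `[CH:5]#[N+:6][CH2-:7]`, which bears C5, N6 and C7, and partner B is `[CH2:2]=[CH:4]C(=O)c1ccco1`, which bears C2 and C4.

The drawing itself says this. C5-C2 forms and C7-C4 forms, so a ring closes. The product, `O=C(c1ccco1)[C@@H:4]1[CH2:2][CH:5]=[N:6][CH2:7]1`, holds a five-membered ring with one nitrogen atom, and the furoyl group stands on C4.

From these structures the forecaster reasoned toward four guesses. It thought of the three-atom partner as unsubstituted and therefore strongly nucleophilic and reactive. It judged the alkene to be electron-poor because of its conjugation with the carbonyl group. Such a pairing should give a very low barrier, and counting from a complex that already joins the two should leave it small but not negligible. The forecaster argued that C2 would be the most electron-deficient atom of the alkene and the most open to attack, so the bond from C5 to it should be the more advanced of the two. The forecaster thought that C4 would be less electron-deficient, so the bond from C7 should lag and be the longer one. With a low barrier and a strongly exothermic ring closure, the transition state was expected to be early.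

Now to the calculation, one question at a time. What has to be known about the course of the reaction is whether anything lies between the two ends, and here the path has a single stage. How close has C5 come to C2 at the saddle point? The optimised structure, with the carbonyl group s-cis to the reacting double bond beside it, shows a C5-C2 distance of 2.32 Å at the transition state. The forecast of 2.22 Å for C5-C2 was 0.10 Å too short, which counts as a hit. For scale, the same pair ends at a C5-C2 distance of 1.51 Å at the product end of the path.

And the other contact? The same structure has a C7-C4 distance of 2.77 Å at the transition state. On this second distance, the forecast of 2.48 Å for C7-C4 was 0.29 Å too short.

Distances alone do not say how much bonding there is, and a measure has to be agreed on: by bond order is meant the Wiberg bond order in the IAO basis, by charge the IAO charge, at B3LYP-D3(BJ)/def2-SVP. By that measure C5-C2 has made 23% of its change in bond order at the transition state, and C7-C4 has made 11% of its change in bond order. As a single figure for both, the two forming bonds have made 17% of their change in bond order on average. Where does that place the saddle point on the way from reactants to product? The blind forecast that the transition state would be early holds: the saddle point is early.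

What holds the two partners together at such distances, and what does bending them cost? An energy needs its convention stated once: barriers are counted from the complex of the two partners; unless something else is named they are given in electronic energy, in the gas phase, at ωB97M-V/def2-TZVP//B3LYP-D3(BJ)/def2-SVP. Splitting the transition state into its two parts, the analysis finds that the electronic distortion energy of partner A at B3LYP-D3(BJ)/def2-SVP in the gas phase, 5.6 kcal/mol, is larger than that of partner B, 2.4 kcal/mol. Set against these costs is an electronic interaction energy of -12.0 kcal/mol between the two distorted partners at the transition state at B3LYP-D3(BJ)/def2-SVP in the gas phase. Which pair of frontier orbitals lies closer can also be asked, and the gap from the HOMO of partner A to the LUMO of partner B at B3LYP-D3(BJ)/def2-SVP, 3.6 eV, is smaller than the gap from the HOMO of partner B to the LUMO of partner A at B3LYP-D3(BJ)/def2-SVP, 6.3 eV.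

How much energy is released by the ring closure? Computed from end to end, the step has a reaction energy of -72.6 kcal/mol in electronic energy between the minima at the two ends of the path at ωB97M-V/def2-TZVP//B3LYP-D3(BJ)/def2-SVP in the gas phase.

Last comes the height of the barrier, and with it the question of how much the answer depends on the functional. Across five methods, the barrier in electronic energy above the complex of the two partners in the gas phase, always with the saddle point and the minima on both sides as optimised at B3LYP-D3(BJ)/def2-SVP, comes to 2.0 kcal/mol at B3LYP-D3(BJ)/def2-SVP, 2.1 kcal/mol at B3LYP-D3(BJ)/def2-TZVP, 2.2 kcal/mol at M06-2X/6-31G(d), 3.6 kcal/mol at ωB97X-D/def2-TZVP and 3.0 kcal/mol at ωB97M-V/def2-TZVP. The blind forecast of 7.0 kcal/mol for the barrier in electronic energy above the complex of the two partners at ωB97M-V/def2-TZVP//B3LYP-D3(BJ)/def2-SVP in the gas phase was 4.0 kcal/mol too high.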